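`COC(=O)[C:8]1=[CH:2][C@@:6](C)([C:1](=O)OC)[CH:5]=[CH:9]1`

I start with the groups. C6 carries a methyl group and an ester group, and C1 is the carbon of that ester. Next to C6 stands C5, a ring carbon with one hydrogen. C8 carries a second ester group. The step as drawn is `COC(=O)[C:8]1=[CH:2][C@@:6](C)([C:1](=O)OC)[CH:5]=[CH:9]1>>COC(=O)[C:8]1=[CH:9][C@H:5]([C:1](=O)OC)[C:6](C)=[CH:2]1`. The ring has five carbons: C8, C2, C6, C5 and C9. On the right of the arrow, C1 sits on C5 and the methyl group stays on C6. So C1-C5 forms and C1-C6 breaks. Now the ring bonds. C5-C9 drops to a single bond, and C8-C2 drops to a single bond. C9-C8 rises to a double bond, and C6-C2 rises to a double bond. The step drawn here, read from left to right, is a [1,5]-sigmatropic shift of an acyl group around a cyclopentadiene ring.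

How should this run, and what should it cost? I take up the forecaster's reasoning. The forecaster reasoned that nothing charged or external would take part. It expected one stage through a single transition state, with C1 bridged between C6 and C5. The forecaster expected C1-C6 to stretch ahead of C1-C5, because C1 would have to loosen from the quaternary centre. The forecaster argued that conjugation with the ester on C8 should pull the product down. It expected a twist of the ring all the same. It judged that the transition state would be central. The forecaster thought the carbonyl of C1 should help the bridged transition state. It expected a dearer step than a hydrogen shift across a pentadiene.

I turn to the calculation now. The level is B3LYP-D3(BJ)/def2-SVP in the gas phase and the energies are given in electronic energy, unless something else is named; a barrier is counted from the minimum at the reactant end of the path. By bond order is meant the Wiberg bond order in the IAO basis, by charge the IAO charge.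

I fix on C1 and its two ring neighbours, C5 and C6. 3% into the stretch of the path in which the bonds change, the electronic energy at B3LYP-D3(BJ)/def2-SVP in the gas phase stands at 7.0 kcal/mol above the minimum at the reactant end of the path; C1-C5 is 2.26 Å long (bond order 0.06), C1-C6 is 1.57 Å long (0.86).

Where does the transition state lie? The transition state lies at 51% of the stretch of the path in which the bonds change.

How far have the two bonds moved there? The blind forecast that the transition state would be central holds: the two forming and breaking bonds have made 49% of their change in bond order at the transition state, on average: by that measure (under 40% early, over 60% late) it is central; where it lies on the way, in per cent of the stretch, is another measure.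

Do C1-C5 and C1-C6 change together or one after the other? The blind forecast that C1-C6 would change before C1-C5 along the path stays open: the calculation does not settle it.

Now the height of the climb. The calculation gives a barrier in electronic energy above the minimum at the reactant end of the path at ωB97M-V/def2-TZVP//B3LYP-D3(BJ)/def2-SVP in the gas phase that comes to 30.5 kcal/mol. Next to that stands a barrier in electronic energy above the minimum at the reactant end of the path at B3LYP-D3(BJ)/def2-SVP in the gas phase that comes to 27.8 kcal/mol. The blind forecast of 33.0 kcal/mol for the barrier in electronic energy above the minimum at the reactant end of the path at B3LYP-D3(BJ)/def2-SVP in the gas phase came out 5.2 kcal/mol too high.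

I move on to the shape of the profile. The blind forecast that the path would run in one stage holds: the path runs in one stage.

I go past the saddle point and return to C5 and C6. 75% into the stretch of the path in which the bonds change, the electronic energy at B3LYP-D3(BJ)/def2-SVP in the gas phase stands at 14.4 kcal/mol above the minimum at the reactant end of the path; C1-C5 is 1.65 Å long (bond order 0.79), C1-C6 is 2.14 Å long (0.11).

The point at 75% of that stretch is not the path's end: its energy stands 18.4 kcal/mol above the minimum at the product end of the path. I note a reaction energy in electronic energy between the minima at the two ends of the path at B3LYP-D3(BJ)/def2-SVP in the gas phase that comes to -4.0 kcal/mol.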